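`C[SiH:7](C)[C:4](c1cccnc1)=[O:6]`

The silicon atom Si7 carries two methyl groups and a hydrogen and is bonded to the carbonyl carbon C4. That carbon also bears a pyridine ring, with one ring carbon between the point of attachment and the ring nitrogen. The oxygen O6 is double-bonded to C4. The reaction as drawn is `C[SiH:7](C)[C:4](c1cccnc1)=[O:6]>>C[SiH:7](C)[O:6][C:4]c1cccnc1`. On the right, Si7 is bonded to O6, and C4 keeps two bonds, one to O6 and one to the ring. Si7-O6 forms, Si7-C4 breaks, and C4-O6 drops to a single bond.

The step drawn here, read from left to right, is a 1,2-shift of silicon from carbon to oxygen in an acylsilane.

From the structures one would expect the new silicon-oxygen bond to be much stronger than the silicon-carbon bond it replaces. The forecaster reasoned that this gain makes the shift feasible at all. The forecaster thought that oxygen donation into the empty orbital on C4 should stabilise the carbene, and that conjugation with the pyridyl ring should help somewhat. Even so, trading the carbonyl for a carbene should net out uphill. The forecaster argued that the barrier should lie above the reaction energy by the cost of the bridged transition state and of twisting the silyl group.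

The height of the climb needs a convention first. Unless something else is named, an energy here is an electronic energy at ωB97M-V/def2-TZVP on geometries from B3LYP-D3(BJ)/def2-SVP in the gas phase, and a barrier is counted from the reactant at its lowest located minimum. On that footing the calculation gives a barrier in electronic energy above the reactant at its lowest located minimum at ωB97M-V/def2-TZVP//B3LYP-D3(BJ)/def2-SVP in the gas phase that comes to 30.0 kcal/mol. The blind forecast of 30.0 kcal/mol for the barrier in electronic energy above the reactant at its lowest located minimum at ωB97M-V/def2-TZVP//B3LYP-D3(BJ)/def2-SVP in the gas phase was exactly right, which counts as a hit.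

The ladder of energies starts from this bare value. Its next rung is a barrier in electronic energy with zero-point energy above the reactant at its lowest located minimum at ωB97M-V/def2-TZVP//B3LYP-D3(BJ)/def2-SVP in the gas phase that comes to 29.0 kcal/mol. Then comes a barrier in enthalpy above the reactant at its lowest located minimum at ωB97M-V/def2-TZVP//B3LYP-D3(BJ)/def2-SVP in the gas phase that comes to 28.7 kcal/mol. In the calculation, going from electronic energy to enthalpy at B3LYP-D3(BJ)/def2-SVP in the gas phase lowers the barrier, counted from the reactant at its lowest located minimum, by 1.3 kcal/mol. The following rung is a barrier in free energy (harmonic, 1 atm) above the reactant at its lowest located minimum at ωB97M-V/def2-TZVP//B3LYP-D3(BJ)/def2-SVP in the gas phase that comes to 29.6 kcal/mol.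

The treatment of low modes after Grimme gives each vibration an entropy between that of a harmonic oscillator and that of a free rotor, closer to the rotor the softer the vibration, while zero-point energy and enthalpy stay harmonic. With that treatment the calculation has a barrier in free energy (low modes after Grimme, 1 atm) above the reactant at its lowest located minimum at ωB97M-V/def2-TZVP//B3LYP-D3(BJ)/def2-SVP in the gas phase that comes to 29.4 kcal/mol. Computed in the same way, going from electronic energy to free energy (low modes after Grimme, 1 atm) at B3LYP-D3(BJ)/def2-SVP in the gas phase moves the barrier, counted from the reactant at its lowest located minimum, by 0.6 kcal/mol, which counts as about the same.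

The standard state is the last thing to change. The harmonic treatment now yields a barrier in free energy (harmonic, 1 M) above the reactant at its lowest located minimum at ωB97M-V/def2-TZVP//B3LYP-D3(BJ)/def2-SVP in the gas phase that comes to 29.6 kcal/mol. The low-mode treatment yields a barrier in free energy (low modes after Grimme, 1 M) above the reactant at its lowest located minimum at ωB97M-V/def2-TZVP//B3LYP-D3(BJ)/def2-SVP in the gas phase that comes to 29.4 kcal/mol.

From where is the climb counted? The path has a starting point of its own, and the same saddle point carries a barrier in electronic energy above the minimum at the reactant end of the path at ωB97M-V/def2-TZVP//B3LYP-D3(BJ)/def2-SVP in the gas phase that comes to 29.2 kcal/mol.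

Where does the step lead? The path closes with a 23.4 kcal/mol reaction energy in electronic energy between the minima at the two ends of the path at ωB97M-V/def2-TZVP//B3LYP-D3(BJ)/def2-SVP in the gas phase. The calculation also reports a 30.1 kcal/mol reaction energy in electronic energy between the minima at the two ends of the path at B3LYP-D3(BJ)/def2-SVP in the gas phase. The two sides show a 24.2 kcal/mol reaction energy in electronic energy between the separate, relaxed molecules of the two sides at ωB97M-V/def2-TZVP//B3LYP-D3(BJ)/def2-SVP in the gas phase. The blind forecast of 22.0 kcal/mol for the reaction energy in electronic energy between the separate, relaxed molecules of the two sides at ωB97M-V/def2-TZVP//B3LYP-D3(BJ)/def2-SVP in the gas phase was 2.2 kcal/mol too low.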